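Take nothing on trust, and begin with what is drawn. In `[CH:9]#[C:7]SC` the triple bond joins C7 and C9. C7 carries a sulfur atom, and that sulfur carries a methyl group; C9 carries one hydrogen and nothing else. In `C[BH:2]C` the boron atom B2 carries two methyl groups and one hydrogen, H2. With the labels on, the step reads `CS[C:7]#[CH:9].C[BH:2]C>>CS[C:7](=[CH2:9])[B:2](C)C`.

As drawn, from left to right, this step is a hydroboration of an alkyne by a free monomeric borane, boron and hydrogen adding to one side over four centres.

Now read the right-hand side atom by atom. B2 sits on C7, next to the sulfur atom, with both of its methyl groups still in place. The former H2 sits on C9, and C9 now carries two hydrogens. Boron has gone to the carbon that bears sulfur, and hydrogen to the carbon that bears only hydrogen. C7-C9 is drawn triple on the left and double on the right. Two bonds form, C7-B2 and C9-H2, and one breaks, B2-H2. The same hydrogen, H2, stands in the bond that breaks and in a bond that forms.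

A drawing of two ends is silent on the way between them, and a sceptic wants the terms fixed before any figure is admitted. For the energies, unless something else is named, an energy here is an electronic energy at B3LYP-D3(BJ)/def2-SVP in the gas phase and a barrier is counted from the complex of the two partners. As for the bonds, by bond order is meant the Wiberg bond order in the IAO basis.

Start with the three labelled contacts. What separates B2 from C7, what separates H2 from C9, and how long is B2-H2 at a point on the climb? 25% of the way along the stretch of the path in which the bonds change, the electronic energy at B3LYP-D3(BJ)/def2-SVP in the gas phase lies 6.0 kcal/mol above the complex of the two partners; C7-B2 measures 2.03 Å (bond order 0.34), C9-H2 measures 2.09 Å (0.05), B2-H2 measures 1.23 Å (0.87).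

A summit has to be located, and its place cannot be assumed. Where does the transition state lie? 30% of the stretch of the path in which the bonds change lies before the transition state.

How high does it stand? The climb comes out as a 6.1 kcal/mol barrier at B3LYP-D3(BJ)/def2-SVP in the gas phase, in electronic energy, above the complex of the two partners. Beside it stands a 6.2 kcal/mol barrier at ωB97M-V/def2-TZVP//B3LYP-D3(BJ)/def2-SVP in the gas phase, in electronic energy, above the complex of the two partners.

How far have C7-B2, C9-H2 and B2-H2 moved at that saddle point? The three forming and breaking bonds have made 19% of their change in bond order at the transition state, on average: by that measure (under 40% early, over 60% late) it is early; where it lies on the way, in per cent of the stretch, is another measure. The path has a single stage.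

The drawing takes H2 from B2 and puts it on C9. Does the path carry it across, and does B2 stay bound to C7? 99% of the way along the stretch of the path in which the bonds change, the electronic energy at B3LYP-D3(BJ)/def2-SVP in the gas phase lies 34.3 kcal/mol below the complex of the two partners; C7-B2 measures 1.56 Å (bond order 0.92), C9-H2 measures 1.11 Å (0.92), B2-H2 measures 2.19 Å (0.03). The path goes on beyond the point at 99% of that stretch: the energy there is still 17.0 kcal/mol above the minimum at the product end of the path. For the whole step the calculation gives a reaction energy of -51.3 kcal/mol at B3LYP-D3(BJ)/def2-SVP in the gas phase, in electronic energy, between the minima at the two ends of the path.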